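The bonds to be made in `Clc1cccc([N:4]=[N+:5]=[N-:7])c1.CN(C)[CH:9]=[CH2:1]>>CN(C)[C@H:9]1[N:4](c2cccc(Cl)c2)[N:5]=[N:7][CH2:1]1` are N4-C9 and N7-C1. Nothing drawn breaks outright. C9-C1 drops to a single bond, and N4-N5 drops to a single bond. In the product, N4, N5, N7, C1 and C9 stand in a ring of five atoms.

As drawn, from left to right, this step is a 1,3-dipolar cycloaddition of an azide to an alkene.

Which structures carry the numbers? The saddle point and the minima on both sides were optimised at B3LYP-D3(BJ)/def2-SVP, and at the saddle point the reacting atoms form a ring of five atoms. Every other level named below is a single point on those geometries. Two things have to be known before anyone quotes a barrier for this step. How high is the saddle point above the separated azide and alkene? And how far does that number differ from one level to another?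

Unless the sentence names something else, read every energy as electronic energy at B3LYP-D3(BJ)/def2-SVP in the gas phase and every barrier as measured from the separated molecules.

A sceptic accepts no single barrier until the whole row of levels is on the table. For the saddle point of this step, level after level on the same structures (the saddle point and the minima on both sides, from B3LYP-D3(BJ)/def2-SVP), the barrier in electronic energy above the separated molecules in the gas phase reads 6.1 kcal/mol at B3LYP-D3(BJ)/def2-SVP, 9.3 kcal/mol at M06-2X/6-31G(d), 14.9 kcal/mol at M06-2X/def2-TZVP, 8.8 kcal/mol at PBE0-D3(BJ)/def2-TZVP, 12.9 kcal/mol at ωB97M-V/def2-TZVP and 13.5 kcal/mol at ωB97X-D/def2-TZVP.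

The other end of the path needs its own check. What lies between the separated molecules of the two sides? Beginning again at the level of the geometry, the calculation has a reaction energy of -25.6 kcal/mol in electronic energy between the separate, relaxed molecules of the two sides at B3LYP-D3(BJ)/def2-SVP in the gas phase. The first single point brings a reaction energy of -34.4 kcal/mol in electronic energy between the separate, relaxed molecules of the two sides at M06-2X/6-31G(d)//B3LYP-D3(BJ)/def2-SVP in the gas phase. The second brings a reaction energy of -25.5 kcal/mol in electronic energy between the separate, relaxed molecules of the two sides at M06-2X/def2-TZVP//B3LYP-D3(BJ)/def2-SVP in the gas phase. Third in line stands a reaction energy of -28.0 kcal/mol in electronic energy between the separate, relaxed molecules of the two sides at PBE0-D3(BJ)/def2-TZVP//B3LYP-D3(BJ)/def2-SVP in the gas phase. The fourth single point gives a reaction energy of -29.1 kcal/mol in electronic energy between the separate, relaxed molecules of the two sides at ωB97M-V/def2-TZVP//B3LYP-D3(BJ)/def2-SVP in the gas phase, and the fifth gives a reaction energy of -26.5 kcal/mol in electronic energy between the separate, relaxed molecules of the two sides at ωB97X-D/def2-TZVP//B3LYP-D3(BJ)/def2-SVP in the gas phase.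

One question remains, and it concerns the barrier alone: how far does each single point stand from the geometry's own level? The levels come in the same order as before, one at a time.

Set against B3LYP-D3(BJ)/def2-SVP, M06-2X/6-31G(d)//B3LYP-D3(BJ)/def2-SVP raises the barrier, counted from the separated molecules, by 3.2 kcal/mol; both barriers are in electronic energy in the gas phase. And the second single point? Set against B3LYP-D3(BJ)/def2-SVP, M06-2X/def2-TZVP//B3LYP-D3(BJ)/def2-SVP raises the barrier, counted from the separated molecules, by 8.8 kcal/mol; both barriers are in electronic energy in the gas phase. What of the third? Set against B3LYP-D3(BJ)/def2-SVP, PBE0-D3(BJ)/def2-TZVP//B3LYP-D3(BJ)/def2-SVP raises the barrier, counted from the separated molecules, by 2.7 kcal/mol; both barriers are in electronic energy in the gas phase. The fourth? Set against B3LYP-D3(BJ)/def2-SVP, ωB97M-V/def2-TZVP//B3LYP-D3(BJ)/def2-SVP raises the barrier, counted from the separated molecules, by 6.8 kcal/mol; both barriers are in electronic energy in the gas phase. And the last? Set against B3LYP-D3(BJ)/def2-SVP, ωB97X-D/def2-TZVP//B3LYP-D3(BJ)/def2-SVP raises the barrier, counted from the separated molecules, by 7.4 kcal/mol; both barriers are in electronic energy in the gas phase.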